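I start with the ring of reacting atoms at the saddle point, and for that I need the drawing: `[CH2:8]=[S+:9][O-:3].N#CC[C:4]#[CH:1]>>N#CC[C:4]1=[CH:1][CH2:8][S:9][O:3]1`. Five atoms make that ring: C8, S9, O3, C4 and C1. I read the left side first. S9 holds C8 by a double bond and O3 by a single bond, with a positive charge on S9 and a negative charge on O3. C4 and C1 share a triple bond. C1 carries a hydrogen, and C4 carries the chain that ends in the cyano group. Now the right side. C8-C1 is a new bond. O3-C4 is a new bond too. C8-S9 drops to a single bond. C1-C4 is drawn triple on the left and double on the right. The formal charges are gone. The product holds a five-membered ring of C4, C1, C8, S9 and O3, and the cyano chain stays on C4. The step drawn here, read from left to right, is a 1,3-dipolar cycloaddition of a sulfine (a thiocarbonyl oxide) to an alkyne.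

Now the geometry. The saddle point and the minima on both sides were optimised at B3LYP-D3(BJ)/def2-SVP. Every other level here is a single point on those geometries. That leaves me two questions. How high is the barrier at each level? How far does each level shift it from the value at the geometry's own level?

Energies are given in electronic energy at B3LYP-D3(BJ)/def2-SVP in the gas phase and a barrier is counted from the separated molecules, unless something else is named. I begin with the geometry's own level. The calculation gives a barrier that comes to 8.8 kcal/mol in electronic energy above the separated molecules at B3LYP-D3(BJ)/def2-SVP in the gas phase. For the two sides of the arrow I note a reaction energy that comes to -69.7 kcal/mol in electronic energy between the separate, relaxed molecules of the two sides at B3LYP-D3(BJ)/def2-SVP in the gas phase.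

I take the dispersion term away next. Now I have a barrier that comes to 14.4 kcal/mol in electronic energy above the separated molecules at B3LYP/def2-SVP//B3LYP-D3(BJ)/def2-SVP in the gas phase. The two sides of the arrow stand at a reaction energy that comes to -64.5 kcal/mol in electronic energy between the separate, relaxed molecules of the two sides at B3LYP/def2-SVP//B3LYP-D3(BJ)/def2-SVP in the gas phase. At B3LYP-D3(BJ)/def2-SVP, in electronic energy, the D3(BJ) dispersion term lowers the barrier, counted from the separated molecules, by 5.6 kcal/mol.

Then the basis set. I keep the dispersion term and change the basis set alone. This gives a barrier that comes to 8.3 kcal/mol in electronic energy above the separated molecules at B3LYP-D3(BJ)/6-31G(d)//B3LYP-D3(BJ)/def2-SVP in the gas phase. Across the arrow I write a reaction energy that comes to -69.0 kcal/mol in electronic energy between the separate, relaxed molecules of the two sides at B3LYP-D3(BJ)/6-31G(d)//B3LYP-D3(BJ)/def2-SVP in the gas phase. Going from B3LYP-D3(BJ)/def2-SVP to B3LYP-D3(BJ)/6-31G(d)//B3LYP-D3(BJ)/def2-SVP, in electronic energy in the gas phase, moves the barrier, counted from the separated molecules, by 0.5 kcal/mol: the two values count as about the same.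

One level remains, with another functional on the basis set of the geometry's own level. I get a barrier that comes to 13.8 kcal/mol in electronic energy above the separated molecules at ωB97X-D/def2-SVP//B3LYP-D3(BJ)/def2-SVP in the gas phase. Beside it I put a reaction energy that comes to -73.6 kcal/mol in electronic energy between the separate, relaxed molecules of the two sides at ωB97X-D/def2-SVP//B3LYP-D3(BJ)/def2-SVP in the gas phase. Going from B3LYP-D3(BJ)/def2-SVP to ωB97X-D/def2-SVP//B3LYP-D3(BJ)/def2-SVP, in electronic energy in the gas phase, raises the barrier, counted from the separated molecules, by 5.0 kcal/mol. Outside that comparison, ωB97M-V/def2-TZVP, which benchmarks usually find more accurate, gives this step a barrier of 18.9 kcal/mol and a reaction energy of -56.6 kcal/mol on the same geometries.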